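How far apart do two kinds of calculation put the barrier of this step, and what do I allow for on a next step of its kind?

Let us begin with what sits at the reacting atoms in `c1coc([C:2]2=[CH:11][CH2:8][CH2:3][CH:10]=[CH:13]2)c1.[CH2:7]=[CH2:9]>>c1coc(-[c:2]2[cH:13][cH:10][cH:3][cH:8][cH:11]2)c1.[CH3:7][CH3:9]`. The step drawn here, read from left to right, is a transfer of two hydrogens from a dihydroarene to an alkene, drawn as one step.

The ring molecule on the left has six ring atoms, in the order C2, C11, C8, C3, C10, C13, and a furan ring is bonded to C2 through the furan carbon next to oxygen. C2 is separated from C8 by C11 alone. Two double bonds are drawn in this ring, C2-C11 and C10-C13, and C2 and C13 are bonded to each other. C8 and C3 are neighbouring saturated carbons, and each bears two hydrogens and no other group. H8 on C8 and H3 on C3 are the two hydrogens that change partners. The other molecule is ethene, with C7 doubly bonded to C9 and two hydrogens on each carbon.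

Two bonds break, H8-C8 and C3-H3. Two bonds form, H8-C7 and H3-C9, and C7-C9 drops to a single bond. In the ring, C8-C3, C8-C11, C3-C10 and C2-C13 gain double-bond character, while C10-C13 and C2-C11, drawn as double bonds on the left, become bonds of the new ring. On the right stand a benzene ring, carrying the furan ring on C2 and one hydrogen on each other ring carbon, and ethane, whose C7 and C9 each bear three hydrogens.

Both barriers are electronic energies in the gas phase, counted from the separated molecules, on geometries from B3LYP-D3(BJ)/def2-SVP. This step's barrier reads 32.5 kcal/mol at M06-2X/def2-TZVP and 34.2 kcal/mol at ωB97M-V/def2-TZVP, a move by +1.7 kcal/mol. The 33 steps of its class computed alike show +1.3 kcal/mol in the median for that change, eight of ten between +0.9 kcal/mol and +1.7 kcal/mol: this step lies at the upper edge of that span. In eight of ten or more of these steps the class's median, added to the barrier at M06-2X/def2-TZVP, gave the barrier at ωB97M-V/def2-TZVP to within 0.4 kcal/mol: on a next step of the class computed alike allow for that much. This step's own sum, 33.8 kcal/mol, misses its barrier at ωB97M-V/def2-TZVP by 0.4 kcal/mol: within the allowance; with nothing added the two barriers lie 1.7 kcal/mol apart; this step is itself among the 33 steps counted.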